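Start with what sits on the iridium in this step: `C[C:4](c1ccccc1-n1cnc2ccccc21)=[O:2].[IrH+:1]<-1<-2<-3<-4<-5([N:6](CC[NH2:7]1)S(=O)(=O)C)<-[c]1(C)[c-]5([c]2([c]3([c]41C)C)C)C>>C[C@H:4](c1ccccc1-n1cnc2ccccc21)[OH:2].[Ir+:1]<-1<-2<-3<-45([NH:7]CC[N:6]5S(=O)(=O)C)<-[c-]5([c]4([c]1(C)[c]2(C)[c]53C)C)C`. In the starting complex Ir1 carries pentamethylcyclopentadienyl and a mesylated ethylenediamine. The origin of coordinates and energies is the neural network potential OrbMol v2. H1 is bonded to Ir1 and H7 to N7, and the partner is a ketone, with O2 on C4, that carries a methyl group and a benzene ring with a benzimidazole attached through nitrogen. The step is the reduction of a carbonyl group by an iridium hydride and the amine bound beside it. In the drawing C4-H1 and O2-H7 form while Ir1-H1 and N7-H7 break. The whole is neutral, as the charges drawn on the metal and on its ring cancel. The two molecules make up a single complex at the start and at the end. The aromatic ring on C4 faces the ring ligand of Ir1, and the opposite arrangement was not computed.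

The forecaster had the structures, the type of step, the method and a remark on the start, and no number. The forecaster began at the metal, where the electron-rich ring ligand pushed density into iridium while the strong third-row Ir1-H1 bond held the hydride back. The mesyl group on N6, the forecaster reasoned, withdrew charge and made the proton on N7 more acidic, so that it gripped O2 firmly in the starting complex and left C4 already polarised and more electrophilic. A concerted but asynchronous path seemed likely, with H1 reaching C4 first and H7 staying mostly on N7 until O2 had gathered enough negative charge. The ortho benzimidazolyl group was thought to twist the aryl ring away from the carbonyl, weakening their conjugation and slightly activating the ketone, while contact between the arene and the methyl groups of the ring ligand partly paid for the added bulk. Unshielded charge separation in the gas phase, and a reference state that kept the full stabilisation of the complex, led the forecaster to a modest barrier. The forecaster judged the step near thermoneutral or slightly uphill, which pointed to a mid-to-late saddle point, with the hydride only modestly stretched away from iridium.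

Now for what the calculation found. Ir1-H1 is 1.60 Å in the first minimum and 1.91 Å in the transition state, and the forecast of 1.73 Å for Ir1-H1 at the saddle proved 0.18 Å too short. C4-H1 moves from 1.27 Å at the saddle point to 1.09 Å in the second minimum, while the guess for C4-H1 in the transition state, 1.50 Å, came out 0.23 Å too long. At the transition state the hydride lies nearer to carbon than to the metal but still bridges both, and the proton is on the move. N7-H7 is 1.02 Å in the first minimum and 1.09 Å in the transition state, and O2-H7 is 0.98 Å in the second minimum. The angle N7-H7-O2 measures 162° in the transition state. No length is given for O2-H7 in the transition state, where the method is less sure. In the first minimum O2-C4 is 1.21 Å, at the transition state 1.31 Å, in the second minimum 1.41 Å. Ir1-N7 is 2.16 Å in the first minimum, 2.11 Å at the saddle and 1.99 Å in the second minimum, and Ir1-N6 moves from 2.14 Å in the first minimum to 2.08 Å at the saddle and to 2.01 Å in the second minimum.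

The energies come last. OrbMol v2 imitates ωB97M-V/def2-TZVPD; a small network trained at that level on like steps corrected the electronic energies. The electronic energies hold no zero-point energy, and a hydrogen moves in this step. Barriers are counted from the starting minimum, as gas-phase electronic energy. The path from start to end crosses a 19.3 kcal/mol barrier. The barrier is counted from one arrangement and conformer of the partners, and a lower one may exist. The guess for the barrier, 11.0 kcal/mol, turned out 8.3 kcal/mol too low. The end lies at 0.2 kcal/mol against the start, which counts as level.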